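In `COc1ccccc1C[C:5]#[CH:2].C[S:9][OH:3]>>COc1ccccc1C[C:5](=[CH2:2])[S@@:9](C)=[O:3]`, the bonds C2-H3 and C5-S9 have to form and the bond O3-H3 has to break. The step drawn here, read from left to right, is a syn addition of a sulfenic acid to an alkyne over five centres, giving the vinyl sulfoxide. The atoms that take part are H3, O3, S9, C5 and C2. The hydrogen H3 sits on O3 in `C[S:9][OH:3]` and on the terminal carbon C2 in `[CH2:2]=[C:5](Cc1ccccc1OC)[S@@:9](C)=[O:3]`. The sulfur S9 carries a methyl group and O3 on the left, and it carries C5 as a third neighbour on the right. The bond C2-C5 is drawn triple in `[CH:2]#[C:5]Cc1ccccc1OC` and double in the product, where C2 stands as a methylene end, and the bond O3-S9 goes from single to double. C5 bears S9 and the methylene group that links it to the ring. The benzene ring with its methoxy group is drawn alike on both sides.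

How high is the saddle point between these two sides? Which number deserves the name of the barrier, and how far apart do the possible values lie when the kind of energy or the standard state changes? Each barrier below belongs to one and the same saddle point.

Unless something else is named, barriers are counted from the separated molecules and given in electronic energy, in the gas phase, at ωB97M-V/def2-TZVP//B3LYP-D3(BJ)/def2-SVP. For this step the calculation gives a barrier that comes to 11.2 kcal/mol above the separated molecules, in electronic energy at ωB97M-V/def2-TZVP//B3LYP-D3(BJ)/def2-SVP in the gas phase. This bare electronic value is the starting point for each further kind of energy.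

Zero-point energy is the vibrational energy that a molecule retains even in its lowest vibrational state. With this term included, the step has a barrier that comes to 10.2 kcal/mol above the separated molecules, in electronic energy with zero-point energy at ωB97M-V/def2-TZVP//B3LYP-D3(BJ)/def2-SVP in the gas phase. At B3LYP-D3(BJ)/def2-SVP in the gas phase, electronic energy with zero-point energy in place of electronic energy moves the barrier, counted from the separated molecules, by 1.0 kcal/mol: the two values count as about the same.

Enthalpy is the next kind, and for it the step shows a barrier that comes to 9.4 kcal/mol above the separated molecules, in enthalpy at ωB97M-V/def2-TZVP//B3LYP-D3(BJ)/def2-SVP in the gas phase. At B3LYP-D3(BJ)/def2-SVP in the gas phase, enthalpy in place of electronic energy lowers the barrier, counted from the separated molecules, by 1.8 kcal/mol.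

The next kind is free energy. In the harmonic treatment the saddle point stands at a barrier that comes to 23.4 kcal/mol above the separated molecules, in free energy (harmonic, 1 atm) at ωB97M-V/def2-TZVP//B3LYP-D3(BJ)/def2-SVP in the gas phase. At B3LYP-D3(BJ)/def2-SVP in the gas phase, free energy (harmonic, 1 atm) in place of electronic energy raises the barrier, counted from the separated molecules, by 12.2 kcal/mol.

What does the treatment of the low modes do to this value? With the low modes handled after Grimme, the step has a barrier that comes to 23.9 kcal/mol above the separated molecules, in free energy (low modes after Grimme, 1 atm) at ωB97M-V/def2-TZVP//B3LYP-D3(BJ)/def2-SVP in the gas phase. At B3LYP-D3(BJ)/def2-SVP in the gas phase, free energy (low modes after Grimme, 1 atm) in place of electronic energy raises the barrier, counted from the separated molecules, by 12.7 kcal/mol.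

The standard state remains as the last choice. Taken at the molar standard state, the harmonic treatment gives a barrier that comes to 21.5 kcal/mol above the separated molecules, in free energy (harmonic, 1 M) at ωB97M-V/def2-TZVP//B3LYP-D3(BJ)/def2-SVP in the gas phase. At B3LYP-D3(BJ)/def2-SVP in the gas phase, free energy (harmonic, 1 M) in place of electronic energy raises the barrier, counted from the separated molecules, by 10.3 kcal/mol. The low-mode treatment at the molar standard state gives a barrier that comes to 22.0 kcal/mol above the separated molecules, in free energy (low modes after Grimme, 1 M) at ωB97M-V/def2-TZVP//B3LYP-D3(BJ)/def2-SVP in the gas phase. At B3LYP-D3(BJ)/def2-SVP in the gas phase, free energy (low modes after Grimme, 1 M) in place of electronic energy raises the barrier, counted from the separated molecules, by 10.8 kcal/mol.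

Where does the step lead once the saddle point is passed? The path ends with a reaction energy that comes to -25.2 kcal/mol between the minima at the two ends of the path, in electronic energy at ωB97M-V/def2-TZVP//B3LYP-D3(BJ)/def2-SVP in the gas phase. The geometry method gives a reaction energy that comes to -18.9 kcal/mol between the minima at the two ends of the path, in electronic energy at B3LYP-D3(BJ)/def2-SVP in the gas phase.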